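Take only what the drawing shows, and ask what it really commits us to. In `N#CC[C:9]1=[CH:1][CH:4]=[CH:6][C@@H:2]1[SiH3:8]` the ring has five carbons. The silyl group, with its silicon labelled Si8, sits on C2, the one saturated ring carbon, which also carries a hydrogen. C2 has two neighbours in the ring. One is C9, which bears the cyanomethyl group, with the cyano group held off the ring by a methylene carbon. The other is C6, which bears a hydrogen and nothing else. C1 and C4 complete the ring, each with a hydrogen, and the drawing puts double bonds at C9-C1 and C4-C6.

Now the change itself, drawn in full: `N#CC[C:9]1=[CH:1][CH:4]=[CH:6][C@@H:2]1[SiH3:8]>>N#CC[C:9]1=[CH:2][C@@H:6]([SiH3:8])[CH:4]=[CH:1]1`. What must happen to get from the left side to the right? Si8-C2 breaks and Si8-C6 forms. C2-C9 rises to a double bond, and C4-C1 rises to a double bond. C1-C9 drops to a single bond, and C6-C4 drops to a single bond. On the right, C6 is the saturated carbon, carrying silicon and hydrogen, while C2 keeps its hydrogen as a doubly bonded ring carbon. The cyanomethyl group stays on C9 on both sides of the arrow.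

The step drawn here, read from left to right, is a [1,5]-sigmatropic shift of a silyl group around a cyclopentadiene ring.

What could be claimed from this much alone? The forecaster mistakenly judged the cyanomethyl group to be remote from the migrating atoms (the group sits on C9, next to the carbon that silicon leaves), and it concluded that the group would perturb neither end strongly. The step should then be essentially thermoneutral. A thermoneutral shift with silicon bridging C2 and C6 symmetrically should have its transition state midway between the two ends. The forecaster expected neither silicon-carbon bond to run clearly ahead of the other. The path would be a single smooth stage through one transition state, with no intermediate on the way. The forecaster reasoned that silicon should tolerate the bridged geometry well, and it guessed a figure for the barrier on that footing.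

A sceptic wants those claims tested one at a time, and wants the terms fixed beforehand. What exactly is being counted? In what follows, energies are given in electronic energy at B3LYP-D3(BJ)/def2-SVP in the gas phase, unless something else is named, and a barrier is counted from the minimum at the reactant end of the path. And what does a figure attached to a bond mean? Here, by bond order is meant the Wiberg bond order in the IAO basis, by charge the IAO charge.

The place to look is the pair of bonds to silicon, taken at a point close to the left-hand end of the stretch. Where do the atoms stand there? At 2% of the stretch of the path in which the bonds change the electronic energy at B3LYP-D3(BJ)/def2-SVP in the gas phase is 2.2 kcal/mol above the minimum at the reactant end of the path, with Si8-C6 at 2.58 Å (bond order 0.07), Si8-C2 at 1.95 Å (0.77).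

The next thing to pin down is the location of the summit along that stretch. The transition state comes at 44% of the stretch of the path in which the bonds change. As for the position of that saddle point, the blind forecast that the transition state would be central holds: judged by how far the bond changes have come, the transition state is central.

What do the two bonds to silicon look like at the summit itself? At 44% of the stretch of the path in which the bonds change the electronic energy at B3LYP-D3(BJ)/def2-SVP in the gas phase is 13.6 kcal/mol above the minimum at the reactant end of the path, with Si8-C6 at 2.16 Å (bond order 0.43), Si8-C2 at 2.17 Å (0.41).

Does each bond run through its change on its own schedule? The two have to be checked separately. Si8-C6 reaches half of its change at 44% of the stretch of the path in which the bonds change. Si8-C2 reaches half of its change at 44% of that stretch. On the matter of sequence, the blind forecast that the two bonds would change together along the path is left without a verdict here.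

How high, then, is the summit? The calculation gives a 13.6 kcal/mol barrier in electronic energy above the minimum at the reactant end of the path at B3LYP-D3(BJ)/def2-SVP in the gas phase. Beside it stands an 11.8 kcal/mol barrier in electronic energy above the minimum at the reactant end of the path at ωB97M-V/def2-TZVP//B3LYP-D3(BJ)/def2-SVP in the gas phase. The blind forecast of 14.0 kcal/mol for the barrier in electronic energy above the minimum at the reactant end of the path at B3LYP-D3(BJ)/def2-SVP in the gas phase came out 0.4 kcal/mol too high, which counts as a hit.

The shape of the profile is the remaining matter: the blind forecast that the path would run in one stage holds: the path runs in one stage.

Past the summit, the same two bonds are worth one more look, at a point close to the right-hand end of the stretch. At 99% of the stretch of the path in which the bonds change the electronic energy at B3LYP-D3(BJ)/def2-SVP in the gas phase is 2.8 kcal/mol above the minimum at the reactant end of the path, with Si8-C6 at 1.95 Å (bond order 0.76), Si8-C2 at 2.62 Å (0.06). At 99% of that stretch the path is not yet at its end: the energy there lies 3.1 kcal/mol above the minimum at the product end of the path. The step has a reaction energy in electronic energy between the minima at the two ends of the path at B3LYP-D3(BJ)/def2-SVP in the gas phase that comes to -0.3 kcal/mol.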